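`C=[C:5]1[O:9][C:8](=O)[C@@:1]1(C)COC(C)=O`

The bonds that have to go are C1-C5 and C8-O9, both of them ring bonds of the reactant, in this reaction: `C=[C:5]1[O:9][C:8](=O)[C@@:1]1(C)COC(C)=O>>C=[C:5]=[O:9].CC(=O)OC[C:1](C)=[C:8]=O`. The step drawn here, read from left to right, is a [2+2] cycloreversion of a 4-alkylidene beta-lactone to two ketenes.

I read the left side atom by atom. The ring has four members and runs C1, C5, O9, C8 and back to C1. C8 is the lactone carbonyl carbon: its neighbours are C1, O9 and the carbonyl oxygen outside the ring. O9 is the ring oxygen, and it carries nothing beyond C8 and C5. C5 has O9, C1 and an exocyclic methylene carbon joined to it by a double bond. C1 is a quaternary carbon holding C5, C8, a methyl group and an acetoxymethyl group, and it is the one stereocentre drawn in the molecule. None of the four ring atoms bears a hydrogen.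

Cut C1-C5 and C8-O9 and the ring opens into two fragments: C5 and O9 go off in one, C1 and C8 in the other. The two bonds that gain order are already there as single bonds in the ring. O9-C5 rises to a double bond. With the methylene still on C5, that fragment is ketene itself, with C5 as its middle carbon. C1-C8 rises to a double bond too. C8 keeps its carbonyl oxygen, so it becomes the middle carbon of the second ketene. C1 keeps the methyl and the acetoxymethyl group, which makes the second ketene disubstituted at C1. C1 has three neighbours in that product, so the stereocentre is gone.

The acetate ester stands off the ring. From C1 the chain runs through a methylene carbon to the ester oxygen and on to the acetyl carbonyl, and none of these bonds changes in the drawing. The atom count closes: twelve non-hydrogen atoms on the left, three in ketene and nine in the substituted ketene on the right. Every atom is neutral on both sides.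

A bond's progress is the share made of its change in Wiberg bond order from end to end of the path; the energies, electronic, in the gas phase, at B3LYP-D3(BJ)/def2-SVP, count from the minimum at the reactant end of the path. This step's barrier is 44.1 kcal/mol and its reaction energy +24.3 kcal/mol. The saddle point in numbers: C1-C5 1.68 Å (bond order 0.68) and C8-O9 2.47 Å (bond order 0.10). 60%: so far, on the mean, the two breaking bonds have come at the saddle point; over 53 steps of the class, computed alike, the median is 57%, and the middle eight tenths run from 54% to 62%: this step lies inside that span. Of these steps the half with a reaction energy of +24.5 kcal/mol or under has its saddle points at a median of 60%, the other half at 56%: in this class the bonds have come further at the saddle points of the less uphill steps; this step is of the less uphill half. Three classes, computed alike and ordered by their median reaction energies, each with that median and, behind it, the median of how far the bonds have come at its saddle points: a 1,3-dipolar cycloaddition of a nitrile imine to an alkene, 281 steps: -56.1 kcal/mol, 23%; a concerted [3,3] rearrangement of an O-allylic thiono compound to the S-allylic thiolo compound, 38 steps: -10.3 kcal/mol, 43%; this step's class, 53 steps: +24.5 kcal/mol, 57%. Over the steps of this step's class the bond in C1-C5's place is the further along at the saddle point in 0 of every 100, the one in C8-O9's place in 98; in 2 the two are level or no call can be made; in this step C8-O9 is the further along. A next step of this step's class has 5 points to allow for around the class's median: eight of ten or more of its steps keep within that.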